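`C1CO[B:1]([CH2:2][CH:3]=[CH2:5])O1.CCC[CH:6]=[O:9]`

C5-C6 and B1-O9 have to be made and C2-B1 has to be broken in `C1CO[B:1]([CH2:2][CH:3]=[CH2:5])O1.CCC[CH:6]=[O:9]>>CCC[C@@H:6]([CH2:5][CH:3]=[CH2:2])[O:9][B:1]1OCCO1`. As drawn, from left to right, this step is an allylboration of an aldehyde. The boron compound `[CH2:5]=[CH:3][CH2:2][B:1]1OCCO1` carries B1 in a five-membered ring with two oxygen atoms and an ethylene bridge. Its third substituent on boron is an allyl group, bound through the methylene carbon C2; C3 bears one hydrogen and is double-bonded to the terminal methylene carbon C5. The aldehyde `CCC[CH:6]=[O:9]` has a propyl group and one hydrogen on the carbonyl carbon C6, which is double-bonded to O9. C5-C3 drops to a single bond, C3-C2 rises to a double bond, and O9-C6 drops to a single bond. At the saddle point the reacting atoms form a ring of six atoms, with a boat shape. In the product `[CH2:2]=[CH:3][CH2:5][C@H:6](CCC)[O:9][B:1]1OCCO1`, C6 is a stereocentre bearing hydrogen, the propyl group, O9 and C5; C2 is a terminal methylene carbon of a new double bond; and B1 bears O9 in place of C2.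

Both barriers count from the separated molecules, at B3LYP-D3(BJ)/def2-SVP in the gas phase, with geometries and harmonic frequencies of that level; in this class two molecules meet at the saddle point. To the electronic barrier is added the change in zero-point energy, the energy that a molecule's vibrations keep even at absolute zero. This step's barrier: 6.8 kcal/mol in electronic energy, 9.2 kcal/mol with zero-point energy; the correction is +2.4 kcal/mol. Among 56 steps of this class the correction runs from +1.4 kcal/mol to +2.4 kcal/mol in four cases of five, with +1.9 kcal/mol as its median; the step told here lies at the upper end of that range. With 1.9 kcal/mol added, the electronic barrier met the barrier with zero-point energy within 0.5 kcal/mol in at least four of five counted steps; the same serves for a further step of the class. 6.8 kcal/mol plus 1.9 kcal/mol makes 8.7 kcal/mol; computed: 9.2 kcal/mol; the gap, 0.5 kcal/mol, lies inside the margin.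

How often such an estimate holds was counted on some computed cases of the class; for further cases it may hold less often.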